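Question: what sits at the reacting atoms of this step, and which bonds change between them? Read off the structures, `C1CC1[N+:4](=[CH2:3])[O-:5].C/[CH:8]=[CH:9]/C=O>>C[C@@H:8]1[O:5][N:4](C2CC2)[CH2:3][C@H:9]1C=O` has a cyclopropyl group on N4 of the nitrone, a methyl group on C8 of the alkene and a formyl group on C9 of the alkene. As drawn, from left to right, this step is a 1,3-dipolar cycloaddition of a nitrone to an alkene. In the nitrone, C3 is a methylene end doubly bonded to N4, which bears the formal positive charge, and O5 on N4 bears the formal negative charge. The alkene is also an aldehyde, drawn trans about C9-C8, with a hydrogen on each of these carbons; C9 is the alpha carbon of the aldehyde and C8 its beta carbon. Two bonds form: C3-C9 joins the methylene carbon to the alpha carbon, and O5-C8 joins the nitrone oxygen to the beta carbon. C3-N4 drops to a single bond, and C9-C8 drops to a single bond. The product carries no formal charge and holds a five-membered ring of O5, N4, C3, C9 and C8, with stereocentres at C8 and C9. Each barrier stands above the separated molecules; the geometries are those optimised in the gas phase, and a solvent model enters by single-point energies on them; the barriers told here are electronic energies, all at B3LYP-D3(BJ)/def2-SVP. This step's barrier stands at 3.2 kcal/mol in the gas phase and at 6.6 kcal/mol in a conductor-like polarizable continuum model of acetonitrile, and the shift is +3.4 kcal/mol. Among the steps counted for the class, 489 in all, the shift of the barrier has +3.0 kcal/mol as its median and +1.6 kcal/mol to +4.4 kcal/mol as the span of eight in ten; this step, itself counted, lies within that span. With a further step of the class in view, the barrier in the conductor-like model of acetonitrile is estimated as the one in the gas phase plus 3.0 kcal/mol, the margin being 1.4 kcal/mol, the span's greatest distance from the median; that margin is on the change of medium alone. For the step at hand, 3.2 kcal/mol plus 3.0 kcal/mol gives 6.2 kcal/mol; computed in the conductor-like model of acetonitrile, the barrier is 6.6 kcal/mol; the two lie 0.4 kcal/mol apart, inside the margin; with nothing added the gap would be 3.4 kcal/mol.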